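`C=CC[N:8]=[N+:4]=[N-:6].C[C:9]([N+](=O)[O-])=[CH2:3]`

Two bonds have to be made: N8-C3 forms and N6-C9 forms. None is marked as breaking. The partners are the allyl azide `C=CC[N:8]=[N+:4]=[N-:6]` and the nitroalkene `C[C:9]([N+](=O)[O-])=[CH2:3]`. N8 carries the allyl group and N6 is the terminal nitrogen of the azide, with N4 between them. C3 is the methylene end of the alkene, and C9 bears both the methyl group and the nitro group. Joining N8 to C3 and N6 to C9 closes a five-membered ring, drawn as `C=CC[N:8]1[N:4]=[N:6][C@:9](C)([N+](=O)[O-])[CH2:3]1`. In that ring C3-C9 and N8-N4 each drop to a single bond, and C9 becomes a stereocentre.

So much can be read from the drawings. What they leave open is the height of the climb and the energy of the product side. Before any figure is quoted, a sceptic asks what kind of figure it is, and the convention is this: unless something else is named, an energy here is an electronic energy at B3LYP-D3(BJ)/def2-SVP in the gas phase, and a barrier is counted from the separated molecules. The saddle point and the minima on both sides were optimised at B3LYP-D3(BJ)/def2-SVP, and every other level named below is a single point on those structures.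

How high is the barrier at the geometry's own level? The optimised saddle point stands for an 8.3 kcal/mol barrier in electronic energy above the separated molecules at B3LYP-D3(BJ)/def2-SVP in the gas phase. What lies on the other side? The ring closure comes with a reaction energy of -29.7 kcal/mol in electronic energy between the separate, relaxed molecules of the two sides at B3LYP-D3(BJ)/def2-SVP in the gas phase.

What happens to the number when the basis set alone is exchanged? A single point yields an 8.5 kcal/mol barrier in electronic energy above the separated molecules at B3LYP-D3(BJ)/6-31G(d)//B3LYP-D3(BJ)/def2-SVP in the gas phase. As for the shift, in electronic energy in the gas phase, the change from B3LYP-D3(BJ)/def2-SVP to B3LYP-D3(BJ)/6-31G(d)//B3LYP-D3(BJ)/def2-SVP moves the barrier, counted from the separated molecules, by 0.2 kcal/mol, which counts as about the same. The product side then shows a reaction energy of -29.5 kcal/mol in electronic energy between the separate, relaxed molecules of the two sides at B3LYP-D3(BJ)/6-31G(d)//B3LYP-D3(BJ)/def2-SVP in the gas phase.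

Next question: what does a level with another functional and the geometry's own basis set say? Here the single point delivers a 12.1 kcal/mol barrier in electronic energy above the separated molecules at ωB97X-D/def2-SVP//B3LYP-D3(BJ)/def2-SVP in the gas phase. Set against the starting level, in electronic energy in the gas phase, the change from B3LYP-D3(BJ)/def2-SVP to ωB97X-D/def2-SVP//B3LYP-D3(BJ)/def2-SVP raises the barrier, counted from the separated molecules, by 3.8 kcal/mol. For the ring closure it returns a reaction energy of -36.2 kcal/mol in electronic energy between the separate, relaxed molecules of the two sides at ωB97X-D/def2-SVP//B3LYP-D3(BJ)/def2-SVP in the gas phase.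

A third functional remains, with two basis sets. With the first of them the computed value is an 11.9 kcal/mol barrier in electronic energy above the separated molecules at M06-2X/6-31G(d)//B3LYP-D3(BJ)/def2-SVP in the gas phase. By the same reckoning, in electronic energy in the gas phase, the change from B3LYP-D3(BJ)/def2-SVP to M06-2X/6-31G(d)//B3LYP-D3(BJ)/def2-SVP raises the barrier, counted from the separated molecules, by 3.7 kcal/mol. Its companion figure is a reaction energy of -35.1 kcal/mol in electronic energy between the separate, relaxed molecules of the two sides at M06-2X/6-31G(d)//B3LYP-D3(BJ)/def2-SVP in the gas phase.

And with the second basis set? The saddle point now carries a 17.2 kcal/mol barrier in electronic energy above the separated molecules at M06-2X/def2-TZVP//B3LYP-D3(BJ)/def2-SVP in the gas phase. The product side has a reaction energy of -27.7 kcal/mol in electronic energy between the separate, relaxed molecules of the two sides at M06-2X/def2-TZVP//B3LYP-D3(BJ)/def2-SVP in the gas phase. How far is this barrier from the one at the geometry's own level? The answer is that in electronic energy in the gas phase, the change from B3LYP-D3(BJ)/def2-SVP to M06-2X/def2-TZVP//B3LYP-D3(BJ)/def2-SVP raises the barrier, counted from the separated molecules, by 8.9 kcal/mol.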